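`Br[C:9]([CH:2]=[CH2:4])=[CH2:3].CC(C)[CH:6]=[O:5]>>CC(C)[C@H:6]1[CH2:4][CH:2]=[C:9](Br)[CH2:3][O:5]1`

`Br[C:9]([CH:2]=[CH2:4])=[CH2:3].C1CC1[CH:6]=[O:5]>>Br[C:9]1=[CH:2][CH2:4][C@@H:6](C2CC2)[O:5][CH2:3]1`

The two reactions shown share their class: either one, taken from left to right as drawn, is a hetero-Diels-Alder reaction of a diene with a heterodienophile.

The isopropyl member and the cyclopropyl member share one left-hand molecule, `[CH2:4]=[CH:2][C:9](=[CH2:3])Br`, a chain of four carbons in the sequence C4, C2, C9, C3, with double bonds C4-C2 and C9-C3 and a bromine on C9. Beside it, each left-hand side holds an aldehyde with a double bond between C6 and O5: `CC(C)[CH:6]=[O:5]` in the isopropyl member and `[O:5]=[CH:6]C1CC1` in the cyclopropyl member. Each right-hand side is a single molecule, `CC(C)[C@H:6]1[CH2:4][CH:2]=[C:9](Br)[CH2:3][O:5]1` in the isopropyl member and `Br[C:9]1=[CH:2][CH2:4][C@@H:6](C2CC2)[O:5][CH2:3]1` in the cyclopropyl member, with a six-membered ring made of O5, C3, C9, C2, C4 and C6. The changes of bonds are identical in both reactions. Two bonds form, C4-C6 and C3-O5. C2-C9 rises to a double bond. C4-C2 drops to a single bond, C9-C3 drops to a single bond, and C6-O5 drops to a single bond. The one group changed from one member to the other stands on C6: isopropyl in the isopropyl member, cyclopropyl in the cyclopropyl member. On the left-hand side, that group sits directly on the aldehyde carbon C6. On the right-hand side, it sits directly on the ring atom C6, which is bonded to O5 and C4. On both sides, C6 is an atom whose bonds change.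

Right-hand side less left-hand side, taken between the separate, relaxed molecules of the two sides: that is either member's reaction energy; the four reaction energies are electronic energies, computed at B3LYP-D3(BJ)/def2-SVP; a difference of 1.0 kcal/mol or less is too close to call; above that, the lower reaction energy is the more negative or less positive one; structures are not part of the comparison: reactants and products are the gas-phase ones in both media.

The reaction energies in the gas phase are -27.4 kcal/mol (the isopropyl member) and -24.2 kcal/mol (the cyclopropyl member); the difference comes to 3.2 kcal/mol, and the lower value belongs to the isopropyl member.

In a conductor-like polarizable continuum model of toluene the reaction energy of the isopropyl member is -25.8 kcal/mol and that of the cyclopropyl member -23.0 kcal/mol, so that the isopropyl member lies 2.8 kcal/mol lower.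

Run the cyclopropyl member's reaction forwards and the isopropyl member's backwards, on paper: the energy of that exchange is the cyclopropyl member's reaction energy less the isopropyl member's.

From the gas phase to the conductor-like model of toluene, +1.6 kcal/mol is the shift of the isopropyl member's reaction energy and +1.2 kcal/mol that of the cyclopropyl member's; the difference reads +3.2 kcal/mol in the gas phase and +2.8 kcal/mol in the conductor-like model of toluene and so changes by 0.4 kcal/mol.

Within the class (479 counted pairs from 470 reactions), 0.3 kcal/mol is the median size of a difference's change, 1.1 kcal/mol that of a reaction energy's shift; in eight pairs out of ten the change is 0.7 kcal/mol or less; a lower member can be named in the gas phase in 337 pairs: in the conductor-like model of toluene the same member is lower in 324, the other in none, and the call is too close in 13; this pair was itself counted.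

If the pair is a new one of this class, the difference in the gas phase serves as the estimate in the conductor-like model of toluene, to within 0.7 kcal/mol eight times out of ten; of the 337 ranked pairs the ranking survives in 324; for a single reaction energy the median shift is 1.1 kcal/mol, two times the difference's 0.3 kcal/mol or more; what is measured is the change of medium, not the error of the continuum model.

The rule, applied to this pair, misses by 0.4 kcal/mol, within the 0.7 kcal/mol allowed; the ranking is the same both times: the isopropyl member lies lower in the gas phase and in the conductor-like model of toluene.

How often such an estimate holds was counted on some computed cases of the class; for further cases it may hold less often.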